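`[Pd+:2](<-[OH:8][B-:6](O)([c:7]1sccc1)[OH:1])(<-[P:5](c1ccccc1)(C)C)[c:4]1c(C(=[O:3])Nc2cc3oc(cc(c3cc2)C(F)(F)F)=O)cn(C)n1`

Dear colleague, here is what stays put across this coupling step: the pyrazole with its methyl on nitrogen stays on palladium through C4, the amide arm still runs from that ring to the coumarin with its trifluoromethyl group, and O8 keeps its dative arrow to the metal. Here is the whole step: `[Pd+:2](<-[OH:8][B-:6](O)([c:7]1sccc1)[OH:1])(<-[P:5](c1ccccc1)(C)C)[c:4]1c(C(=[O:3])Nc2cc3oc(cc(c3cc2)C(F)(F)F)=O)cn(C)n1>>[Pd:2](<-[P:5](c1ccccc1)(C)C)([c:7]1cccs1)(<-[OH:8][B:6]([OH:1])O)[c:4]1c(C(=[O:3])Nc2cc3c(cc2)c(cc(=O)o3)C(F)(F)F)cn(n1)C`. Both geometries and energies come from OrbMol v2, which is a neural network potential. Now read the start form. Boron B6 holds the thienyl ring through C7, the ring carbon beside sulfur, along with its oxygens, each of which carries a hydrogen. What happens here is the transmetalation of an aryl boronate to palladium. The thienyl ring is the group on the move, and everything else stays attached where it was. The bond Pd2-C7 is completed, and C7-B6 is lost. The charges drawn at the start, a plus on palladium and a minus on boron, are gone from the end form. Pd2 carries dimethylphenylphosphine through P5, and that phosphorus also keeps its phenyl ring and its methyl groups throughout.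

The drawing leaves several questions open. Does C7 touch the metal before the step begins? The drawing leaves it out, but C7 bridges B6 and Pd2 from the start. Where does the ring finally stand around palladium? At the transition state C7 stands opposite P5, and O8 opposite C4. How far along is the transfer at the top of the path? Pd2-C7 goes from 2.30 Å in the first minimum to 2.17 Å in the transition structure and to 2.06 Å in the second minimum. C7-B6 passes from 1.66 Å in the first minimum to 1.92 Å in the transition structure. Does O8 loosen its hold on the metal during the transfer? Pd2-O8 is 2.12 Å in the first minimum and 2.13 Å at the saddle point. What happens between O8 and boron? At the saddle point B6-O8 stands at 1.49 Å; it is 1.55 Å in the first minimum and 1.40 Å in the second minimum. How does the shape at boron change as the ring departs? The total of the angles between the oxygens at B6 reads 340° at the transition state, against 331° in the first minimum and 360° in the second minimum. What about the angles at the metal? The angle C7-Pd2-O8 goes from 70° through 77° in the transition structure to 90°. The angle P5-Pd2-C7 goes from 175° in the transition state to 173° in the second minimum. The potential imitates ωB97M-V/def2-TZVPD. Lastly, does the hydroxyl hydrogen H1 on boron find the amide oxygen O3 across the complex? The distance H1···O3 passes from 6.0 Å through 2.2 Å in the transition structure to 1.9 Å.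

Now for the energies. Barriers start from the starting form, in gas-phase electronic energy. The step costs a 6.0 kcal/mol barrier. The path was traced from a single initial conformer. The end lies 11.5 kcal/mol below the start, which leaves 17.5 kcal/mol for the reverse step. Just this step of the cycle was computed.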